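`C[N+:8](C)([C@@H:9](c1ccccc1Cl)[CH:7]=[CH2:6])[O-:1]`

Look first at what hangs on the reacting atoms. N8 carries two methyl groups, the oxygen O1 and the carbon C9, and the drawing gives N8 a formal plus charge and O1 a formal minus charge. C9 holds an ortho-chlorophenyl ring and a vinyl group, with C7 bonded to C9 and C6 as the unsubstituted end.

The change as drawn is `C[N+:8](C)([C@@H:9](c1ccccc1Cl)[CH:7]=[CH2:6])[O-:1]>>C[N:8](C)[O:1][CH2:6]/[CH:7]=[CH:9]/c1ccccc1Cl`. C6-O1 forms and C9-N8 breaks, while C7-C9 rises to a double bond and C6-C7 drops to a single bond. The step drawn here, read from left to right, is a [2,3]-Meisenheimer rearrangement of an allylic amine oxide.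

From these structures the forecaster reasoned that the benzylic bond C9-N8 on a positive nitrogen would already be weak. The chlorophenyl ring was expected to stabilise the charge or radical character developing at C9. It reasoned that the anionic oxygen would be eager to bond to carbon. The open end at C6 should let O1 approach easily. The forecaster concluded that the step would be easy.

On the energy balance, the forecaster thought that the product would swap a high-energy, charge-separated arrangement for a normal carbon-oxygen bond and a neutral nitrogen. It expected the new double bond to conjugate with the ring as well. The forecaster concluded that the step would be strongly downhill.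

To put figures on the step, energies are given in electronic energy at ωB97M-V/def2-TZVP//B3LYP-D3(BJ)/def2-SVP in the gas phase, unless something else is named, and a barrier is counted from the reactant at its lowest located minimum. The calculation finds a barrier in electronic energy above the reactant at its lowest located minimum at ωB97M-V/def2-TZVP//B3LYP-D3(BJ)/def2-SVP in the gas phase that comes to 15.9 kcal/mol. The blind forecast of 19.0 kcal/mol for the barrier in electronic energy above the reactant at its lowest located minimum at ωB97M-V/def2-TZVP//B3LYP-D3(BJ)/def2-SVP in the gas phase was 3.1 kcal/mol too high.

Zero-point energy comes next, with a barrier in electronic energy with zero-point energy above the reactant at its lowest located minimum at ωB97M-V/def2-TZVP//B3LYP-D3(BJ)/def2-SVP in the gas phase that comes to 15.0 kcal/mol. Enthalpy brings a barrier in enthalpy above the reactant at its lowest located minimum at ωB97M-V/def2-TZVP//B3LYP-D3(BJ)/def2-SVP in the gas phase that comes to 14.8 kcal/mol. The free energy then gives a barrier in free energy (harmonic, 1 atm) above the reactant at its lowest located minimum at ωB97M-V/def2-TZVP//B3LYP-D3(BJ)/def2-SVP in the gas phase that comes to 15.7 kcal/mol. A separate treatment of the low modes leaves a barrier in free energy (low modes after Grimme, 1 atm) above the reactant at its lowest located minimum at ωB97M-V/def2-TZVP//B3LYP-D3(BJ)/def2-SVP in the gas phase that comes to 15.3 kcal/mol.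

The standard state of a dissolved species is the molar concentration that a free energy refers to, in place of a fixed gas pressure. The two free energies on that footing are a barrier in free energy (harmonic, 1 M) above the reactant at its lowest located minimum at ωB97M-V/def2-TZVP//B3LYP-D3(BJ)/def2-SVP in the gas phase that comes to 15.7 kcal/mol and a barrier in free energy (low modes after Grimme, 1 M) above the reactant at its lowest located minimum at ωB97M-V/def2-TZVP//B3LYP-D3(BJ)/def2-SVP in the gas phase that comes to 15.3 kcal/mol.

That leaves the question of where the step leads. The step ends with a reaction energy in electronic energy between the minima at the two ends of the path at ωB97M-V/def2-TZVP//B3LYP-D3(BJ)/def2-SVP in the gas phase that comes to -18.6 kcal/mol. The path shows a reaction energy in electronic energy between the minima at the two ends of the path at B3LYP-D3(BJ)/def2-SVP in the gas phase that comes to -21.6 kcal/mol. The two sides have a reaction energy in electronic energy between the separate, relaxed molecules of the two sides at ωB97M-V/def2-TZVP//B3LYP-D3(BJ)/def2-SVP in the gas phase that comes to -13.3 kcal/mol. The blind forecast of -29.0 kcal/mol for the reaction energy in electronic energy between the separate, relaxed molecules of the two sides at ωB97M-V/def2-TZVP//B3LYP-D3(BJ)/def2-SVP in the gas phase was 15.7 kcal/mol too low.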